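`C[CH2:3][OH:4].CC(C)(CC#N)[CH:1]=[O:7]>>C[CH:3]=[O:4].CC(C)(CC#N)[CH2:1][OH:7]`

`C[CH2:3][OH:4].CCOC(C)(C)[CH:1]=[O:7]>>C[CH:3]=[O:4].CCOC(C)(C)[CH2:1][OH:7]`

Each of the two reactions drawn here, read from left to right, is an uncatalysed transfer of two hydrogens from an alcohol to a carbonyl group.

The single change between the two structures lies in one substituent of the aldehyde: the cyanomethyl member carries a cyanomethyl group where the ethoxy member carries an ethoxy group. The alcohol is ethanol in both members, with H4 on O4 and H3 on C3. In each aldehyde the formyl carbon C1, doubly bonded to O7, is joined to a quaternary carbon that also bears two methyl groups. In both members H3-C1 forms and H4-O7 forms, while H3-C3 breaks and O4-H4 breaks. C3-O4 rises to a double bond and C1-O7 drops to a single bond. The changed group stands on neither C1 nor O7: it is attached to the quaternary carbon, the neighbour of C1, and none of its atoms is among the reacting atoms. In the cyanomethyl member a methylene carbon links the cyano group to that quaternary carbon; in the ethoxy member an ether oxygen links an ethyl group to it. The products are acetaldehyde, from ethanol, and a primary alcohol that keeps the changed group, with the former H3 on C1 and the former H4 on O7.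

At 1.0 kcal/mol or less a gap counts as too close to call; for either member a barrier is the height above the separated molecules; every barrier below is an electronic energy in the gas phase; the energies at both levels rest on the geometries optimised at B3LYP-D3(BJ)/def2-SVP.

At M06-2X/def2-TZVP the calculation gives 24.7 kcal/mol for the cyanomethyl member and 26.1 kcal/mol for the ethoxy member, a gap of 1.4 kcal/mol with the cyanomethyl member as the lower.

The cyanomethyl member comes to a barrier of 26.2 kcal/mol at ωB97M-V/def2-TZVP, the ethoxy member to one of 27.3 kcal/mol; between the two lies a gap of 1.1 kcal/mol, the cyanomethyl member being the lower.

The barriers move by +1.5 kcal/mol for the cyanomethyl member and by +1.2 kcal/mol for the ethoxy member between M06-2X/def2-TZVP and ωB97M-V/def2-TZVP; the ethoxy member's barrier less the cyanomethyl member's makes a gap of +1.4 kcal/mol before the change and of +1.1 kcal/mol after, a move of 0.3 kcal/mol.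

Over 250 counted pairs, made of 226 reactions of this class, a barrier's move has a median size of 1.3 kcal/mol, a gap's move one of 0.2 kcal/mol, and eight of ten gaps move by no more than 0.3 kcal/mol; where the gap is called at M06-2X/def2-TZVP, in 124 pairs, the order holds at ωB97M-V/def2-TZVP in 112, turns in none and is too close to call in 12; this pair is one of those counted.

If a further pair of this class is in question, the estimate of the gap at ωB97M-V/def2-TZVP is the gap at M06-2X/def2-TZVP, to within 0.3 kcal/mol in eight cases of ten; a barrier by itself moves by 1.3 kcal/mol in the median, at least twice as far as a gap (0.2 kcal/mol); what is counted is how the change of level carries through a pair, not the error of either level.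

Worked on this pair: a move of 0.3 kcal/mol, within the 0.3 kcal/mol that eight of ten keep; and the order stands: the lower barrier is the cyanomethyl member's at M06-2X/def2-TZVP and at ωB97M-V/def2-TZVP.

How often such an estimate holds was counted on some computed cases of the class; for further cases it may hold less often.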